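`C[N+:6](=[CH2:5])[N-:8]C(=O)C(F)(F)F.NC(=O)[CH:1]=[CH2:9]`

The dipole `C[N+:6](=[CH2:5])[N-:8]C(=O)C(F)(F)F` has a methyl group on N6 and a trifluoroacetyl group on N8, and its other end, C5, is a methylene carbon. Its partner is an alkene with a methylene end at C9 and the varied group on C1: a carbamoyl group in `NC(=O)[CH:1]=[CH2:9]`, a methyl group in `C[CH:1]=[CH2:9]`. The reaction of the carbamoyl member is drawn as `C[N+:6](=[CH2:5])[N-:8]C(=O)C(F)(F)F.NC(=O)[CH:1]=[CH2:9]>>C[N:6]1[CH2:5][CH2:9][C@H:1](C(N)=O)[N:8]1C(=O)C(F)(F)F`. C5-C9 forms and N8-C1 forms. C5-N6 drops to a single bond, and C9-C1 drops to a single bond. The product is a five-membered ring. The one change between the two reactions sits directly on C1, an atom that gains a bond.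

What should that change do? The forecaster reasoned that a methyl group would leave the double bond unactivated and offer only weak support. It thought that a carbamoyl group would conjugate with the alkene and lower its unoccupied orbital. It argued that the carbonyl would also accept the charge building up in the alkene fragment. The forecaster expected the carbamoyl member to have the lower barrier. It reasoned that the margin would be limited since the group would sit on the carbon bonding to nitrogen and not on the carbon attacked by C5. It guessed a figure for that gap.

Unless something else is named, an energy here is an electronic energy at ωB97M-V/def2-TZVP on geometries from B3LYP-D3(BJ)/def2-SVP in the gas phase and a barrier is counted from the separated molecules. The blind forecast that the carbamoyl member would have the lower barrier holds: the barrier in electronic energy above the separated molecules at ωB97M-V/def2-TZVP//B3LYP-D3(BJ)/def2-SVP in the gas phase for the carbamoyl member, 5.9 kcal/mol, is lower than that for the methyl member, 9.5 kcal/mol. The blind forecast of 2.0 kcal/mol for the gap by which the carbamoyl member would lie below the other, both barriers taken in electronic energy above the separated molecules at ωB97M-V/def2-TZVP//B3LYP-D3(BJ)/def2-SVP in the gas phase, came out 1.6 kcal/mol too small, which counts as a hit.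

What does the change on C1 do to the barrier, read from one member to the other? The barrier in electronic energy above the separated molecules at ωB97M-V/def2-TZVP//B3LYP-D3(BJ)/def2-SVP in the gas phase of the carbamoyl member lies 3.6 kcal/mol below that of the methyl member. A second pair of barriers stands beside these: the barrier in electronic energy above the separated molecules at B3LYP-D3(BJ)/def2-SVP in the gas phase for the methyl member, 3.0 kcal/mol, is higher than that for the carbamoyl member, -2.4 kcal/mol.

Now the transition states. The carbamoyl member shows 2.05 Å for C5-C9 and 2.40 Å for N8-C1 at the transition state of the carbamoyl member, and the methyl member shows 2.13 Å for C5-C9 and 2.42 Å for N8-C1 at the transition state of the methyl member. Bond orders are Wiberg bond orders in the IAO basis, at B3LYP-D3(BJ)/def2-SVP.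

The varied group sits on C1. The bond to ask about next is N8-C1. The two members are about the same in the N8-C1 distance, the mean share of their change in bond order that the two forming bonds have made and the synchronicity, all at the transition state.

What of the bond at the other end of the alkene? C5-C9 joins the two methylene carbons of the drawn partners. C5-C9 at the transition state of the carbamoyl member, 2.05 Å, is shorter than that bond at the transition state of the methyl member, 2.13 Å. Within each member on its own, C5-C9 is further along than N8-C1 at the transition state of the carbamoyl member, and at the transition state of the methyl member, C5-C9 is further along than N8-C1. The transition state is early in both members.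

Where does the step end? The carbamoyl product is `CN1CC[C@H](C(N)=O)N1C(=O)C(F)(F)F`, and the methyl product is `C[C@@H]1CCN(C)N1C(=O)C(F)(F)F`. The reaction energy in electronic energy between the separate, relaxed molecules of the two sides at ωB97M-V/def2-TZVP//B3LYP-D3(BJ)/def2-SVP in the gas phase for the methyl member, -48.3 kcal/mol, is higher than that for the carbamoyl member, -51.1 kcal/mol.

Does the C5-C9 distance at the transition state go along with the barrier here?

In this pair the lower barrier in electronic energy above the separated molecules at ωB97M-V/def2-TZVP//B3LYP-D3(BJ)/def2-SVP in the gas phase goes with the shorter C5-C9 distance at the transition state.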